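What is the barrier of the step `N#CC[C@@H:3]1[CH:9]=[CH:1][CH2:4][O:5][S@:7]1=O>>N#CC/[CH:3]=[CH:9]\[CH:1]=[CH2:4].O=[S:7]=[O:5]`, and which of its several numbers does the word barrier name? C3 carries a cyanomethyl group and is bonded to S7 and C9. C4 is a methylene end between O5 and C1, and S7 carries a doubly bonded oxygen beside O5. C9 and C1 share the double bond of a ring of six atoms. C3-S7 and C4-O5 break, C3-C9 and C1-C4 rise to double bonds, C9-C1 drops to a single bond, and O5-S7 rises to a double bond. As drawn, from left to right, this step is a retro-hetero-Diels-Alder loss of sulfur dioxide from a sultine to a diene.

From the structures one would expect the long, weak bonds at sulfur to ease the opening of the ring. The forecaster reasoned that the cyanomethyl group would stay insulated from the forming diene and would slightly weaken C3-S7. Sulfur dioxide should leave as a stable small molecule, and the forming diene should gain conjugation that would lower the barrier. The forecaster reasoned that the cis arrangement about C3-C9 would be less favourable than trans. It expected two sigma bonds to be traded for two pi bonds, and it expected the extrusion to end uphill in electronic energy.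

A figure needs a convention: energies are given in electronic energy at ωB97M-V/def2-TZVP//B3LYP-D3(BJ)/def2-SVP in the gas phase, unless something else is named, and a barrier is counted from the reactant at its lowest located minimum. The path computed for this step runs through the endo saddle point. The calculation gives a barrier of 31.1 kcal/mol in electronic energy above the reactant at its lowest located minimum at ωB97M-V/def2-TZVP//B3LYP-D3(BJ)/def2-SVP in the gas phase. The blind forecast of 24.0 kcal/mol for the barrier in electronic energy above the reactant at its lowest located minimum at ωB97M-V/def2-TZVP//B3LYP-D3(BJ)/def2-SVP in the gas phase came out 7.1 kcal/mol too low.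

The bare electronic energy is one kind of energy among several. Zero-point energy is the vibrational energy that a molecule keeps even at absolute zero. This term brings a barrier of 29.3 kcal/mol in electronic energy with zero-point energy above the reactant at its lowest located minimum at ωB97M-V/def2-TZVP//B3LYP-D3(BJ)/def2-SVP in the gas phase. Enthalpy stands at a barrier of 29.5 kcal/mol in enthalpy above the reactant at its lowest located minimum at ωB97M-V/def2-TZVP//B3LYP-D3(BJ)/def2-SVP in the gas phase. The harmonic treatment then yields a barrier of 28.9 kcal/mol in free energy (harmonic, 1 atm) above the reactant at its lowest located minimum at ωB97M-V/def2-TZVP//B3LYP-D3(BJ)/def2-SVP in the gas phase. Treating the low modes separately yields a barrier of 29.0 kcal/mol in free energy (low modes after Grimme, 1 atm) above the reactant at its lowest located minimum at ωB97M-V/def2-TZVP//B3LYP-D3(BJ)/def2-SVP in the gas phase. The change of standard state leaves a barrier of 28.9 kcal/mol in free energy (harmonic, 1 M) above the reactant at its lowest located minimum at ωB97M-V/def2-TZVP//B3LYP-D3(BJ)/def2-SVP in the gas phase, and for the low modes a barrier of 29.0 kcal/mol in free energy (low modes after Grimme, 1 M) above the reactant at its lowest located minimum at ωB97M-V/def2-TZVP//B3LYP-D3(BJ)/def2-SVP in the gas phase.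

The same saddle point can also be evaluated by other methods. Keeping the structures of the saddle point and of the minima on both sides as B3LYP-D3(BJ)/def2-SVP gave them, the barrier in electronic energy above the reactant at its lowest located minimum in the gas phase is 25.5 kcal/mol at B3LYP-D3(BJ)/def2-SVP, 21.3 kcal/mol at B3LYP-D3(BJ)/def2-TZVP, 31.4 kcal/mol at M06-2X/def2-TZVP, 33.8 kcal/mol at ωB97X-D/def2-SVP and 31.1 kcal/mol at ωB97M-V/def2-TZVP. Three shifts measure these methods against the one that supplied the geometries. First, set against B3LYP-D3(BJ)/def2-SVP, B3LYP-D3(BJ)/def2-TZVP//B3LYP-D3(BJ)/def2-SVP lowers the barrier, counted from the reactant at its lowest located minimum, by 4.2 kcal/mol, both in electronic energy in the gas phase. Second, set against B3LYP-D3(BJ)/def2-SVP, M06-2X/def2-TZVP//B3LYP-D3(BJ)/def2-SVP raises the barrier, counted from the reactant at its lowest located minimum, by 5.9 kcal/mol, both in electronic energy in the gas phase. Third, set against B3LYP-D3(BJ)/def2-SVP, ωB97X-D/def2-SVP//B3LYP-D3(BJ)/def2-SVP raises the barrier, counted from the reactant at its lowest located minimum, by 8.3 kcal/mol, both in electronic energy in the gas phase.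

The step ends in the diene and sulfur dioxide. The path closes with a reaction energy in electronic energy between the minima at the two ends of the path at ωB97M-V/def2-TZVP//B3LYP-D3(BJ)/def2-SVP in the gas phase that comes to 4.9 kcal/mol. Another method reports a reaction energy in electronic energy between the minima at the two ends of the path at B3LYP-D3(BJ)/def2-SVP in the gas phase that comes to 8.8 kcal/mol. The separate molecules reach a reaction energy in electronic energy between the separate, relaxed molecules of the two sides at ωB97M-V/def2-TZVP//B3LYP-D3(BJ)/def2-SVP in the gas phase that comes to 9.0 kcal/mol. The blind forecast of 8.0 kcal/mol for the reaction energy in electronic energy between the separate, relaxed molecules of the two sides at ωB97M-V/def2-TZVP//B3LYP-D3(BJ)/def2-SVP in the gas phase came out 1.0 kcal/mol too low, which counts as a hit.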